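Here is the step, with nothing but the structures in front of you: `c12cc(c(O)cc2c(=O)c(co1)-[c:4]1ccc([N+](=O)[O-])[c:5]([cH:3]1)[O:7][CH2:10][CH:9]=[CH2:8])O>>c1(=O)c(coc2c1cc(c(O)c2)O)[C:4]1=CC=C([C:5](=[O:7])[C@H:3]1[CH2:8][CH:9]=[CH2:10])[N+]([O-])=O`. What did the forecaster think at first sight? The forecaster reasoned that the ring would give up its stabilisation in the product, and that the new carbonyl group would repay this only in part.

As drawn, the step is the Claisen rearrangement of an allyl aryl ether. Read the labels with me. In the reactant O7 joins C5 to the allyl chain through C10, and C3 is the ring carbon next to C5 that bears a hydrogen. In the product C8 is bonded to C3, and O7 is a carbonyl oxygen on C5. So C10-O7 breaks and C8-C3 forms, O7-C5 becomes a double bond, C9-C10 rises to a double bond, and C8-C9 turns into a single bond. What stands around the reacting ring? A nitro group sits on the ring carbon next to C5, and a fused two-ring group sits on C4.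

How high should the barrier be? The forecaster thought the lost ring stabilisation would count against the step. It reasoned that the nitro group would stabilise the charge on O7 as the carbon-oxygen bond stretched, and that this should ease the breaking of C10-O7. It also expected the nitro group to make C3 a poorer nucleophile, though only moderately. The forecaster argued that the group on C4 could conjugate with the developing diene. It expected these effects to roughly cancel, with a small net lowering.

And the transition state? The forecaster pictured it as dissociative in character. It expected C8-C3 to be the longer of the two changing bonds. The ring should pull the allyl fragment in only weakly, and the oxygen should leave readily. It guessed a figure for the barrier and a length for each of the two bonds.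

Now to the calculation. Gas-phase electronic energy is meant, measured from the reactant-side minimum, unless said otherwise. Both energies and geometries were obtained with OrbMol v2, a neural network potential. How high does the barrier lie? The calculation arrives at a barrier that comes to 35.2 kcal/mol, and the blind guess of 35.0 kcal/mol for the barrier was 0.2 kcal/mol too low. You can set beside that a reaction energy that comes to 9.1 kcal/mol between the two end minima. The barrier is that of a single starting conformer.

Next, the geometry. Look at the bond that breaks: the reactant has C10-O7 at 1.44 Å in the path's first minimum. The saddle point shows a C10-O7 distance of 2.10 Å at the transition state. The forecast of 2.15 Å for C10-O7 lay 0.05 Å too long.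

Bond orders are of Wiberg's kind, taken from GFN2-xTB. How do the changing bonds stand at the saddle point? The two main ones show C10-O7 with a bond order of 0.29 in the transition state and C8-C3 with a bond order of 0.35. Within the allyl chain you see C9-C10 with a bond order of 1.50 and C8-C9 with a bond order of 1.45. On the ring side there are O7-C5 with a bond order of 1.46, C5-C3 with a bond order of 1.19 and C3-C4 with a bond order of 1.23.

Last comes the bond that forms. The product has C8-C3 of length 1.56 Å in the path's last minimum. At the transition state you find C8-C3 of length 2.16 Å in the transition structure. The guess of 2.40 Å for C8-C3 ended up 0.24 Å too long. The potential approximates ωB97M-V with def2-TZVPD. To match DFT on similar steps, the energy of the saddle point was lowered by three tenths of a kcal/mol.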